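`FC(F)[N+:1](=[CH2:10])[CH-:9][C:7]1=[C:6]([CH3:3])CCCC1`

Start with the drawing, as one would at the bench. N1 carries a difluoromethyl group and a formal positive charge, and it is double-bonded to the methylene carbon C10. Its third neighbour is C9, which bears the formal negative charge and is joined to C7. The reactant holds one six-membered carbon ring. C7 and C6 are the ring atoms joined by the double bond, and C6 carries the methyl carbon C3, with H3 among its hydrogens. The reaction as drawn is `FC(F)[N+:1](=[CH2:10])[CH-:9][C:7]1=[C:6]([CH3:3])CCCC1>>FC(F)[N:1]([CH3:10])/[CH:9]=[C:7]1/CCCC[C:6]1=[CH2:3]`.

As drawn, from left to right, this step is a [1,6] shift of hydrogen from a methyl group, cis to the dipole on the far carbon of the vinyl group, to the methylene end of a vinyl azomethine ylide, giving an N-methyl-1-aminodiene.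

The drawing asks for H3-C3 to break and H3-C10 to form. In the same step, C3-C6 rises to a double bond, C7-C9 rises to a double bond, C6-C7 drops to a single bond and N1-C10 drops to a single bond.

How high is the climb for H3? From which starting point is it counted? How far does the number move when the method changes, or when a solvent is added? And where does the step end up?

Here the level is ωB97M-V/def2-TZVP//B3LYP-D3(BJ)/def2-SVP in the gas phase, energies are told in electronic energy and a barrier is measured from the reactant at its lowest located minimum, save where something else is named. For the move of H3, the calculation arrives at a barrier of 5.9 kcal/mol in electronic energy above the reactant at its lowest located minimum at ωB97M-V/def2-TZVP//B3LYP-D3(BJ)/def2-SVP in the gas phase.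

The path itself starts in a minimum that can serve as a second zero. The same saddle point then carries a barrier of 4.4 kcal/mol in electronic energy above the minimum at the reactant end of the path at ωB97M-V/def2-TZVP//B3LYP-D3(BJ)/def2-SVP in the gas phase.

Now the method, with the structures left untouched. With the saddle point and the minima on both sides kept as optimised at B3LYP-D3(BJ)/def2-SVP, the barrier in electronic energy above the reactant at its lowest located minimum in the gas phase comes to 2.6 kcal/mol at B3LYP-D3(BJ)/def2-SVP, 5.3 kcal/mol at M06-2X/6-311+G(d,p), 3.2 kcal/mol at ωB97X-D/def2-SVP and 5.9 kcal/mol at ωB97M-V/def2-TZVP.

Each method can also be paired with the one that supplied the geometries. With B3LYP-D3(BJ)/def2-SVP as the reference, M06-2X/6-311+G(d,p)//B3LYP-D3(BJ)/def2-SVP gives a barrier, counted from the reactant at its lowest located minimum, that is 2.7 kcal/mol higher, in electronic energy in the gas phase. Next in line, with B3LYP-D3(BJ)/def2-SVP as the reference, ωB97X-D/def2-SVP//B3LYP-D3(BJ)/def2-SVP moves the barrier, counted from the reactant at its lowest located minimum, by no more than 0.6 kcal/mol, in electronic energy in the gas phase: the two values count as about the same.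

A continuum solvent comes last, with two models for each of two liquids. At B3LYP-D3(BJ)/def2-SVP, in electronic energy, a conductor-like polarizable continuum model of acetonitrile in place of the gas phase moves the barrier, counted from the reactant at its lowest located minimum, by 0.2 kcal/mol: the two values count as about the same, and at B3LYP-D3(BJ)/def2-SVP, in electronic energy, the SMD (solvation model based on density) continuum model of acetonitrile in place of the gas phase moves the barrier, counted from the reactant at its lowest located minimum, by 0.1 kcal/mol: the two values count as about the same. With the second liquid, at B3LYP-D3(BJ)/def2-SVP, in electronic energy, a conductor-like polarizable continuum model of toluene in place of the gas phase moves the barrier, counted from the reactant at its lowest located minimum, by 0.1 kcal/mol: the two values count as about the same, and at B3LYP-D3(BJ)/def2-SVP, in electronic energy, the SMD (solvation model based on density) continuum model of toluene in place of the gas phase moves the barrier, counted from the reactant at its lowest located minimum, by 0.1 kcal/mol: the two values count as about the same.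

That leaves the end of the path. The step has a -36.7 kcal/mol reaction energy in electronic energy between the minima at the two ends of the path at ωB97M-V/def2-TZVP//B3LYP-D3(BJ)/def2-SVP in the gas phase. The path shows a -31.4 kcal/mol reaction energy in electronic energy between the minima at the two ends of the path at B3LYP-D3(BJ)/def2-SVP in the gas phase.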